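`C1CC1[NH2+:8][BH3-:3].C/[N:9]=[CH:5]/c1ccco1`

Take a moment with the two structures and look at what sits on the atoms that will react. In the left-hand molecule, N8 bears a formal plus charge and carries a cyclopropyl ring, B3, H8 and one other hydrogen. B3 bears a formal minus charge and carries H3 and two other hydrogens. You can see straight away that H8 and H3 stand on neighbouring atoms. In the other molecule, N9 carries a methyl group and a double bond to C5. C5 carries one hydrogen and a furan ring, joined through the ring carbon next to the ring oxygen. That furan ring has five atoms, the cyclopropyl ring three, and the reacting atoms lie outside both rings.

Here is the reaction as drawn, with labels on the reacting atoms: `C1CC1[NH2+:8][BH3-:3].C/[N:9]=[CH:5]/c1ccco1>>C1CC1[NH:8][BH2:3].C[NH:9][CH2:5]c1ccco1`. As drawn, from left to right, this step is a transfer of two hydrogens from an amine borane to an imine.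

Now do the bookkeeping on the drawing, as you would on the board. H8 leaves N8 and ends up on N9, and H3 leaves B3 and ends up on C5. So H8-N9 and H3-C5 are the two new bonds, and H8-N8 and B3-H3 are the two that break. The formal charges on N8 and B3 are gone on the right-hand side. C5-N9 drops to a single bond. The methyl group stays on N9, the furan ring stays on C5, and the cyclopropyl ring stays on N8.

You need two conventions now. Unless the sentence names something else, read every energy as electronic energy at B3LYP-D3(BJ)/def2-SVP in the gas phase and every barrier as measured from the complex of the two partners. The bond orders are of Wiberg's kind, in the IAO basis and the charges are IAO charges.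

Where do you find H8 and H3? 4% into the stretch of the path in which the bonds change, the electronic energy at B3LYP-D3(BJ)/def2-SVP in the gas phase stands at 11.7 kcal/mol above the complex of the two partners; H8-N9 is 1.62 Å long (bond order 0.16), H3-C5 is 2.11 Å long (0.04), H8-N8 is 1.06 Å long (0.73), B3-H3 is 1.23 Å long (0.92).

Where does the transition state lie? The transition state is reached at 40% of the stretch of the path in which the bonds change.

How high is it? At that saddle point you meet a barrier that comes to 22.8 kcal/mol in electronic energy above the complex of the two partners at B3LYP-D3(BJ)/def2-SVP in the gas phase. Beside it stands a barrier that comes to 26.8 kcal/mol in electronic energy above the complex of the two partners at ωB97M-V/def2-TZVP//B3LYP-D3(BJ)/def2-SVP in the gas phase.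

How far have the four bonds come there, counted in bond order? The four forming and breaking bonds have made 40% of their change in bond order at the transition state, on average: by that measure (under 40% early, over 60% late) it is central; where it lies on the way, in per cent of the stretch, is another measure.

The path runs in one stage.

And where do you find H8 and H3 further on? 96% into the stretch of the path in which the bonds change, the electronic energy at B3LYP-D3(BJ)/def2-SVP in the gas phase stands at 4.4 kcal/mol below the complex of the two partners; H8-N9 is 1.02 Å long (bond order 0.87), H3-C5 is 1.13 Å long (0.84), H8-N8 is 1.99 Å long (0.03), B3-H3 is 1.93 Å long (0.07).

The path goes on beyond the point at 96% of that stretch: the energy there is still 12.7 kcal/mol above the minimum at the product end of the path. The calculation gives a reaction energy that comes to -17.1 kcal/mol in electronic energy between the minima at the two ends of the path at B3LYP-D3(BJ)/def2-SVP in the gas phase.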